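An amino group and a methyl group sit on one carbon of the double bond, and an amino group and a cyano group sit on the other, in the reaction `C/[C:3](=[C:7](\N)[C:6]#N)[NH2:5]>>C[C:3]#[C:7]N.N#[C:6][NH2:5]`. In this step a carbon-nitrogen bond forms, a carbon-carbon bond breaks, a carbon-nitrogen bond breaks and a carbon-carbon double bond becomes a triple bond; the steps of its class, steps that start from one molecule, taken from a public data set and computed anew, all share this pattern of bonds between the same elements. For the class it counts which bonds change and which of them share an atom, nothing else in the molecule; no member has more than 10 non-hydrogen atoms.

The reactant `C/[C:3]([NH2:5])=[C:7](\N)[C:6]#N` is a single molecule, an alkene with four substituents and no ring. C3 bears the methyl group and the amino nitrogen N5, which carries two hydrogens. C7 bears the second amino group and the cyano carbon C6, which is joined to its nitrogen by a triple bond. Neither C3 nor C7 carries a hydrogen. As drawn, the methyl group on C3 and the amino group on C7 stand on one side of the double bond, and N5 and C6 stand on the opposite side. Four bonds change in this one step: C3-N5 breaks, C7-C6 breaks, N5-C6 forms, and C7-C3 rises to a triple bond. At the saddle point, C3, C7, C6 and N5 form a ring of four atoms. The step gives two molecules. One is the alkyne `C[C:3]#[C:7]N`, whose new triple bond joins C3, bearing the methyl group, to C7, bearing the amino group. The other is cyanamide, `N#[C:6][NH2:5]`, in which the new bond attaches N5 to C6 as an amino group on the cyano carbon.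

One level throughout, B3LYP-D3(BJ)/def2-SVP, geometries and harmonic frequencies included; 298.15 K, an ideal gas at 1 atm; in this class one molecule passes through the saddle point; each barrier is taken from the minimum at the reactant end of the path. Three terms lead from the electronic barrier to the free energy of activation: zero-point energy, thermal enthalpy, and minus the temperature times the entropy, each as a change. This step's barrier goes from 84.3 kcal/mol in electronic energy to 82.5 kcal/mol in free energy: by -1.8 kcal/mol. 50 of this class's steps give a median correction of -2.6 kcal/mol; their middle four fifths span -4.0 kcal/mol to -1.3 kcal/mol; the step told here lies inside that range. To estimate a further step of this class, take 2.6 kcal/mol off its electronic barrier and expect to be within 1.4 kcal/mol, as for at least four in five counted steps. What the median correction gives here, 81.7 kcal/mol, misses the computed 82.5 kcal/mol by 0.8 kcal/mol: inside the margin.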